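Start with the bonds in `CCCc1cccc[c:5]1[O:2][C:1](C)=[S:8]>>CCCc1cccc[c:5]1[S:8][C:1](C)=[O:2]`: C5-S8 forms and C5-O2 breaks. Now look at the atoms around them. The ring carbon C5 carries O2 on the left of the arrow and S8 on the right, and C1, with its methyl group, stays joined to both O2 and S8 on either side. O2-C1 rises to a double bond and C1-S8 drops to a single bond. The propyl chain stands on the ring carbon next to C5, and no bond of that chain changes in the drawing. The step drawn here, read from left to right, is a 1,3 shift of an aryl group from oxygen to sulfur in O-aryl thiono compounds.

What do you want to know about this step? How high is its barrier? From which starting point is that height counted? How does the number move when you change the level on the same geometries? And where does the step end up?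

Every energy needs its terms: unless something else is named, barriers are counted from the reactant at its lowest located minimum and given in electronic energy, in the gas phase, at ωB97M-V/def2-TZVP//B3LYP-D3(BJ)/def2-SVP. How high, then? The calculation finds a 44.4 kcal/mol barrier above the reactant at its lowest located minimum, in electronic energy at ωB97M-V/def2-TZVP//B3LYP-D3(BJ)/def2-SVP in the gas phase.

Where else can you start the count? One molecule goes in here, with no second partner to bring up, yet the path itself offers a second zero. Take it, and you get a 44.4 kcal/mol barrier above the minimum at the reactant end of the path, in electronic energy at ωB97M-V/def2-TZVP//B3LYP-D3(BJ)/def2-SVP in the gas phase.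

Now hold the structures still and swap the method for the energy. What does each level give? On the geometries optimised at B3LYP-D3(BJ)/def2-SVP, the saddle point's and those of the minima on both sides, the barrier in electronic energy above the reactant at its lowest located minimum in the gas phase comes to 42.0 kcal/mol at B3LYP-D3(BJ)/def2-SVP, 41.3 kcal/mol at B3LYP-D3(BJ)/6-31G(d), 46.8 kcal/mol at M06-2X/6-311+G(d,p), 44.5 kcal/mol at ωB97X-D/6-311+G(d,p) and 44.4 kcal/mol at ωB97M-V/def2-TZVP.

Next, measure against the level that produced the geometries, and take three of the others in turn. How far does each one move the barrier? For the first, with B3LYP-D3(BJ)/def2-SVP as the reference, B3LYP-D3(BJ)/6-31G(d)//B3LYP-D3(BJ)/def2-SVP moves the barrier, counted from the reactant at its lowest located minimum, by no more than 0.7 kcal/mol, in electronic energy in the gas phase: the two values count as about the same. For the second, with B3LYP-D3(BJ)/def2-SVP as the reference, M06-2X/6-311+G(d,p)//B3LYP-D3(BJ)/def2-SVP gives a barrier, counted from the reactant at its lowest located minimum, that is 4.8 kcal/mol higher, in electronic energy in the gas phase. For the third, with B3LYP-D3(BJ)/def2-SVP as the reference, ωB97X-D/6-311+G(d,p)//B3LYP-D3(BJ)/def2-SVP gives a barrier, counted from the reactant at its lowest located minimum, that is 2.5 kcal/mol higher, in electronic energy in the gas phase.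

One question remains: where does the step lead? The step shows a reaction energy that comes to -10.3 kcal/mol between the minima at the two ends of the path, in electronic energy at B3LYP-D3(BJ)/def2-SVP in the gas phase. The path has a reaction energy that comes to -11.0 kcal/mol between the minima at the two ends of the path, in electronic energy at ωB97M-V/def2-TZVP//B3LYP-D3(BJ)/def2-SVP in the gas phase.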